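As a synthetic chemist, I read the drawing before I touch any energies. In the ring partner `CO[C:8]1=[CH:7]CCCC1=O`, C8 carries the methoxy group and stands next to the ketone carbon, while C7, at the other end of the alkene, carries one hydrogen and a ring methylene. The alkene sits in a six-membered ring. The other partner, `[CH:9]#[N+:2][S-:1]`, is a short chain: C9 carries a hydrogen, N2 stands in the middle with a formal positive charge, and S1 stands at the end with a formal negative charge. The whole change is drawn as `[CH:9]#[N+:2][S-:1].CO[C:8]1=[CH:7]CCCC1=O>>CO[C@@:8]12C(=O)CCC[C@@H:7]1[CH:9]=[N:2][S:1]2`.

As drawn, from left to right, this step is a 1,3-dipolar cycloaddition of a nitrile sulfide to an alkene.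

Two bonds form here: C9-C7 and S1-C8. In the same step, C7-C8 drops to a single bond and C9-N2 drops from a triple to a double bond. How high is the climb to the saddle point? And what happens to that figure as the kind of energy changes?

What follows is electronic energy at ωB97M-V/def2-TZVP on geometries from B3LYP-D3(BJ)/def2-SVP in the gas phase wherever nothing else is named, with each barrier counted from the separated molecules. For the bare climb, the calculation gives a barrier of 7.9 kcal/mol in electronic energy above the separated molecules at ωB97M-V/def2-TZVP//B3LYP-D3(BJ)/def2-SVP in the gas phase. With zero-point energy included, the same saddle point carries a barrier of 9.0 kcal/mol in electronic energy with zero-point energy above the separated molecules at ωB97M-V/def2-TZVP//B3LYP-D3(BJ)/def2-SVP in the gas phase. Going from electronic energy to electronic energy with zero-point energy at B3LYP-D3(BJ)/def2-SVP in the gas phase raises the barrier, counted from the separated molecules, by 1.1 kcal/mol.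

Enthalpy is the next kind to look at, and here the calculation has a barrier of 8.4 kcal/mol in enthalpy above the separated molecules at ωB97M-V/def2-TZVP//B3LYP-D3(BJ)/def2-SVP in the gas phase. Going from electronic energy to enthalpy at B3LYP-D3(BJ)/def2-SVP in the gas phase moves the barrier, counted from the separated molecules, by 0.5 kcal/mol, which counts as about the same.

Now for the kind of energy a chemist plans with. The same saddle point comes out with a barrier of 20.0 kcal/mol in free energy (harmonic, 1 atm) above the separated molecules at ωB97M-V/def2-TZVP//B3LYP-D3(BJ)/def2-SVP in the gas phase. Going from electronic energy to free energy (harmonic, 1 atm) at B3LYP-D3(BJ)/def2-SVP in the gas phase raises the barrier, counted from the separated molecules, by 12.1 kcal/mol. Treating the low modes differently gives a barrier of 20.4 kcal/mol in free energy (low modes after Grimme, 1 atm) above the separated molecules at ωB97M-V/def2-TZVP//B3LYP-D3(BJ)/def2-SVP in the gas phase.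

One choice remains. A standard state is the reference concentration at which each dissolved species is counted in a free energy, given in moles per litre. On that footing, the harmonic treatment gives a barrier of 18.2 kcal/mol in free energy (harmonic, 1 M) above the separated molecules at ωB97M-V/def2-TZVP//B3LYP-D3(BJ)/def2-SVP in the gas phase. The low-mode treatment gives a barrier of 18.5 kcal/mol in free energy (low modes after Grimme, 1 M) above the separated molecules at ωB97M-V/def2-TZVP//B3LYP-D3(BJ)/def2-SVP in the gas phase.

Where does the step lead? The path ends at a -35.0 kcal/mol reaction energy in electronic energy between the minima at the two ends of the path at B3LYP-D3(BJ)/def2-SVP in the gas phase. The calculation also gives a -44.2 kcal/mol reaction energy in electronic energy between the minima at the two ends of the path at ωB97M-V/def2-TZVP//B3LYP-D3(BJ)/def2-SVP in the gas phase.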